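At the reactant end of the path I have two partners in front of me, with every bond still as drawn in the starting materials: the sulfine `CC(C)=[S+][O-]` and the alkyne `CC#Cc1ncco1`. With the reacting atoms labelled, the reaction as drawn is `C[C:3](C)=[S+:2][O-:4].C[C:6]#[C:1]c1ncco1>>C[C:3]1(C)[S:2][O:4][C:1](c2ncco2)=[C:6]1C`. As drawn, from left to right, this step is a 1,3-dipolar cycloaddition of a sulfine (a thiocarbonyl oxide) to an alkyne.

Take the sulfine. C3 carries two methyl groups and a double bond to S2. S2 carries the positive formal charge, and O4, bonded to S2, carries the negative one. Now take the alkyne. C6 carries a methyl group, C1 carries a five-membered ring holding one oxygen and one nitrogen, and a triple bond joins C6 and C1.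

Next I look for what has to be made. Two bonds form: C3-C6 and O4-C1. S2 itself gains no new partner. C3-S2 drops to a single bond. C6-C1 is a triple bond on the left of the arrow and a double bond on the right. In the product as drawn, C3, S2, O4, C1 and C6 make up a five-membered ring, and S2 and O4 carry no formal charge. The ring on C1 is drawn the same on both sides, and so are the three methyl groups, which leaves me with the five labelled atoms to follow.

Three things are open. Where along the path does the transition state lie? How high is the climb to it? And do C3-C6 and O4-C1 change together, or one after the other?

Two conventions apply to everything below. Barriers are counted from the complex of the two partners; unless something else is named they are given in electronic energy, in the gas phase, at B3LYP-D3(BJ)/def2-SVP. By bond order is meant the Wiberg bond order in the IAO basis, by charge the IAO charge.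

Now to the atoms. The pairs to watch are C3 with C6 and O4 with C1, the pairs that carry the new bonds in the product. Start with the gap between each pair at the low end of the stretch.

At 3% of the stretch of the path in which the bonds change the electronic energy at B3LYP-D3(BJ)/def2-SVP in the gas phase is 16.3 kcal/mol above the complex of the two partners, with C3-C6 at 2.62 Å (bond order 0.07), O4-C1 at 2.56 Å (0.05).

Now look at the same two gaps at the top of the climb.

The transition state comes at 36% of the stretch of the path in which the bonds change. At 36% of the stretch of the path in which the bonds change the electronic energy at B3LYP-D3(BJ)/def2-SVP in the gas phase is 25.2 kcal/mol above the complex of the two partners, with C3-C6 at 2.15 Å (bond order 0.39), O4-C1 at 2.28 Å (0.23). At 36% of that stretch the path is not yet at its end: the energy there lies 72.7 kcal/mol above the minimum at the product end of the path. The step has a -47.5 kcal/mol reaction energy in electronic energy between the minima at the two ends of the path at B3LYP-D3(BJ)/def2-SVP in the gas phase.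

Which of the two new bonds has come further at the transition state? At the transition state, C3-C6 is further along than O4-C1. And where does the structure as a whole stand? Judged by how far the bond changes have come, the transition state is early.

For anyone planning a reaction, the height of the climb is the number to read next. The calculation finds a barrier in electronic energy above the complex of the two partners at B3LYP-D3(BJ)/def2-SVP in the gas phase that comes to 25.2 kcal/mol. Beside it stands a barrier in electronic energy above the complex of the two partners at ωB97M-V/def2-TZVP//B3LYP-D3(BJ)/def2-SVP in the gas phase that comes to 32.0 kcal/mol.

That leaves the question of sequence. Along the path C3-C6 changes before O4-C1. In numbers, C3-C6 reaches half of its change at 42% of the stretch of the path in which the bonds change, and O4-C1 reaches half of its change at 62% of that stretch. As for the path as a whole, along the path the bonds change in one stage. The def2-SVP basis is too small for the bonds of oxidised sulfur. With the geometries unchanged, a better level, ωB97M-V/def2-TZVP, gives this step a reaction energy of -40.7 kcal/mol.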